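Two molecules stand at the beginning. One is ethene, `[CH2:9]=[CH2:1]`: two methylene carbons, C9 and C1, joined by a double bond. The other is `C/[C:6]([CH:2]=O)=[N:5]/N`. Its central carbon, C6, carries three things: a methyl group, a double bond to the nitrogen N5, and the aldehyde carbon C2. N5 in turn carries an amino group, and C2 carries its oxygen and one hydrogen. With labels the pair is written `[CH2:9]=[CH2:1]` and `C/[C:6](=[N:5]/N)[CH:2]=O`.

Our convention, and no finding, settles which of several like atoms carries a label into the next step; apart from that an atom keeps its label through the whole chain. From the first structure to the last, by the labels: C1-C6, C9-C6 and C2-N5 are there at the end and were not at the start; C6-C2 was there at the start and is not at the end; C9-C2 forms and breaks again on the way.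

What does each of the two steps do to these atoms, what does each saddle point look like, and how high does each one stand?

Take the first step. In step 1 C1-C6 and C9-C2 form and C6-C2 breaks. That gives one molecule, `C/C(CCC=O)=N/N`, or with labels `C/[C:6](=[N:5]/N)[CH2:1][CH2:9][CH:2]=O`. In this drawing the two ethene carbons are a chain of two methylene groups: C6 is bonded to C1, C1 to C9, and C9 to the aldehyde carbon C2. The hydrazone end is drawn as in the reactant, with the methyl group on C6, the double bond to N5 and the amino group on N5. The aldehyde group has its oxygen and its hydrogen. The ethene double bond is drawn single in the product: C1-C9 drops to a single bond. Set side by side, reactants and product differ by an ethene unit placed between C6 and C2.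

The atoms that change partners are C1, C9, C2 and C6, and at the saddle point the reacting atoms form a ring of four atoms. How long are the three changing bonds in that ring? The optimised saddle point has C1-C6 at 1.92 Å and C9-C2 at 1.88 Å and C6-C2 at 1.57 Å at the saddle point of step 1. A word on the next numbers: bond orders are Wiberg bond orders in the IAO basis and charges are IAO charges, at B3LYP-D3(BJ)/def2-SVP on the data set's geometries. How much bond is there between each pair? The calculation finds a bond order of 0.51 for C1-C6 at the saddle point of step 1 and a bond order of 0.56 for C9-C2. The bond that breaks shows a bond order of 0.89 for C6-C2, and the ethene carbon-carbon bond shows a bond order of 1.21 for C1-C9.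

What does it cost to get up to that ring?

The energies are electronic energies, without zero-point or thermal corrections; the level is B3LYP-D3/TZVP, the medium the gas phase; a barrier counts from the side before its step, each molecule optimised on its own. Energies: the RGD1 data set's own, at B3LYP-D3/TZVP; bond orders and charges: ours, at B3LYP-D3(BJ)/def2-SVP on its geometries; the set tied each saddle point to its reaction by a trained classifier and reports no path followed from any of them at a DFT level.

The climb comes out as a barrier of 51.0 kcal/mol for step 1. Product against reactants, the computed result is a reaction energy of -19.7 kcal/mol for step 1.

Now the second step, which has `C/[C:6]([CH2:1][CH2:9][CH:2]=O)=[N:5]/N` as its only reactant. In step 2 C9-C6 and C2-N5 form and C9-C2 breaks. The product is `CC1(N(N)C=O)CC1`, with labels `C[C:6]1([N:5](N)[CH:2]=O)[CH2:9][CH2:1]1`. Three things can be read off it. C6, C9 and C1 make a three-membered ring, closed by the new bond from C9 to C6. In the product C2 is bonded to N5 and not to C9; with its oxygen and hydrogen it is a formyl group on nitrogen. And C6 has four single bonds, to the methyl group, to N5, to C9 and to C1, while N5 has three, to C6, to C2 and to the amino nitrogen. The double bond of the hydrazone is drawn single in the product: C6-N5 drops to a single bond.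

Here too the reacting atoms form a ring of four atoms at the saddle point, this time C9, C6, N5 and C2. Its distances are C9-C6 at 1.99 Å and C2-N5 at 1.78 Å and C9-C2 at 2.13 Å at the saddle point of step 2. The two new bonds show a bond order of 0.31 for C9-C6 and a bond order of 0.52 for C2-N5. The breaking bond shows a bond order of 0.40 for C9-C2, and the carbon-nitrogen bond of the hydrazone shows a bond order of 1.23 for C6-N5. How high is this one? The computed answer is a barrier of 75.8 kcal/mol for step 2. Between its two sides the step has a reaction energy of 5.6 kcal/mol for step 2, and read backwards it has a reverse barrier of 70.1 kcal/mol for step 2.

Each step is an entry of its own in the data set; we have joined them: one entry's product is the next entry's reactant, and its energies in the two entries agree within 0.05 kcal/mol. Whether a molecule would take this road, the numbers do not say.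

With that said, the heights can be set on one scale. There is the saddle point of step 1 lying 51.0 kcal/mol above the starting molecules, then the product of step 1 lying 19.7 kcal/mol below the starting molecules. Standing at that product: from the product of step 1 it is 70.8 kcal/mol back over step 1's saddle point and 75.8 kcal/mol on over step 2's: the way back is the lower one. For the height of the second saddle point: step 2's barrier, 75.8 kcal/mol, is counted from the product of step 1, which lies 19.7 kcal/mol below the starting molecules: so the saddle point of step 2 lies 56.1 kcal/mol above the starting molecules. On the two barriers: judged by electronic energy, step 2 is the slowest step of this chain: its barrier, 75.8 kcal/mol, is the largest, and it is also the largest rise to any later saddle point. On the final side: the end of this chain lies 14.1 kcal/mol below the starting molecules. And for the top: the saddle point of step 2, 56.1 kcal/mol above the starting molecules, is the highest point of this chain.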